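Question: for the ring closure of `[CH2:5]=[CH:7]/[CH:6]=[CH:4]/F` with `CC(C)[CH:2]=[O:9]` to `CC(C)[C@@H]1OCC=C[C@@H]1F`, how far does the computed barrier differ from one level of theory to another when the geometries are kept?

At the saddle point the reacting atoms form a ring of six: C2, C4, C6, C7, C5 and O9, in the endo arrangement. The labelled reaction is `F/[CH:4]=[CH:6]/[CH:7]=[CH2:5].CC(C)[CH:2]=[O:9]>>CC(C)[C@H:2]1[C@@H:4](F)[CH:6]=[CH:7][CH2:5][O:9]1`. The fluorinated diene brings four of these atoms. C4 carries the fluorine and C5 is the methylene end. The aldehyde brings C2, which bears the isopropyl group, and its oxygen O9. Two bonds form: C4-C2 is a new bond between carbons, and C5-O9 is a new bond between carbon and oxygen. Inside the diene, C4-C6 drops to a single bond and C7-C5 drops to a single bond, while C6-C7 rises to a double bond. In the aldehyde, C2-O9 drops to a single bond. The product is a six-membered ring with one oxygen atom, with the isopropyl group and the fluorine on neighbouring carbons.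

The saddle point and the minima on both sides were optimised at B3LYP-D3(BJ)/def2-SVP in the gas phase. Every other level enters as a single point on those geometries. Two things are open. By how much does each of the other levels move the barrier? And how high is the barrier at each of them?

An energy needs its convention: what follows is electronic energy at B3LYP-D3(BJ)/def2-SVP in the gas phase wherever nothing else is named, with each barrier counted from the separated molecules.

The shifts come before the barriers themselves, one level after another. With the small basis set of the second functional, going from B3LYP-D3(BJ)/def2-SVP to M06-2X/6-31G(d)//B3LYP-D3(BJ)/def2-SVP, in electronic energy in the gas phase, raises the barrier, counted from the separated molecules, by 1.7 kcal/mol. With its triple-zeta basis set, going from B3LYP-D3(BJ)/def2-SVP to M06-2X/def2-TZVP//B3LYP-D3(BJ)/def2-SVP, in electronic energy in the gas phase, raises the barrier, counted from the separated molecules, by 5.8 kcal/mol. For the third functional, going from B3LYP-D3(BJ)/def2-SVP to ωB97X-D/def2-SVP//B3LYP-D3(BJ)/def2-SVP, in electronic energy in the gas phase, raises the barrier, counted from the separated molecules, by 3.7 kcal/mol.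

Now the heights, in the same order of levels. As a starting value, the optimisation's own level yields a barrier in electronic energy above the separated molecules at B3LYP-D3(BJ)/def2-SVP in the gas phase that comes to 22.1 kcal/mol. The next single point puts this closure at a barrier in electronic energy above the separated molecules at M06-2X/6-31G(d)//B3LYP-D3(BJ)/def2-SVP in the gas phase that comes to 23.9 kcal/mol. Then comes a barrier in electronic energy above the separated molecules at M06-2X/def2-TZVP//B3LYP-D3(BJ)/def2-SVP in the gas phase that comes to 27.9 kcal/mol. The remaining level has a barrier in electronic energy above the separated molecules at ωB97X-D/def2-SVP//B3LYP-D3(BJ)/def2-SVP in the gas phase that comes to 25.8 kcal/mol.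

What does the closure release between the separate molecules of the two sides? For the geometry's own level the calculation finds a -25.4 kcal/mol reaction energy in electronic energy between the separate, relaxed molecules of the two sides at B3LYP-D3(BJ)/def2-SVP in the gas phase. The following single point has a -32.6 kcal/mol reaction energy in electronic energy between the separate, relaxed molecules of the two sides at M06-2X/6-31G(d)//B3LYP-D3(BJ)/def2-SVP in the gas phase. Beside it stands a -27.5 kcal/mol reaction energy in electronic energy between the separate, relaxed molecules of the two sides at M06-2X/def2-TZVP//B3LYP-D3(BJ)/def2-SVP in the gas phase. The list closes with a -30.6 kcal/mol reaction energy in electronic energy between the separate, relaxed molecules of the two sides at ωB97X-D/def2-SVP//B3LYP-D3(BJ)/def2-SVP in the gas phase.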